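Student: How high is the barrier for closing this carbonyl oxide to its three-membered ring, and what does the transition state look like?

Let us begin with what a forecaster had in hand. It saw the drawn structures, the bonds that change, and the level and medium of the calculation. It saw no energy, no length and no bond order. The reactant is `[H]/N=C/C(C)(C)/[C:8](C)=[O+:2]\[O-:7]` and the product is `[H]/N=C/C(C)(C)[C:8]1(C)[O:7][O:2]1`. In the reactant, C8 is drawn with a double bond to O2, O2 carries a formal positive charge, and O7 hangs on O2 with a formal negative charge. C8 also bears a methyl group and a quaternary carbon, which in turn holds two methyl groups and the imine carbon. In the product C8, O2 and O7 make a ring of three atoms. The oxygen-oxygen bond is drawn on both sides of the arrow. One new bond is needed: C8-O7 forms. The bond C8-O2 drops to a single bond.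

From the structures alone, the forecaster reasoned that the cost of the closure would come from giving up the delocalisation of the open form and from bending the angle at O2 down to the ring's value. The forecaster thought that the alkyl groups on C8 should make the closure somewhat easier than in the unsubstituted parent. It reasoned that the imine would count for little, since it was thought to be unconjugated with the reacting centre. The barrier was therefore expected to lie in the usual range for a carbonyl oxide with two alkyl groups. For the geometry, the forecaster expected the forming bond to be still clearly stretched against its final ring length. The forecaster judged that such a distance would place the saddle point roughly midway between open and closed.

Now to the calculation, starting with geometry. The saddle point has a single imaginary frequency of 433i cm-1, and the path has a single stage. The optimised structure there shows C8-O7 measuring 2.05 Å at the transition state, to be set beside C8-O7 measuring 1.39 Å at the product end of the path. On this distance, the blind forecast of 1.95 Å for C8-O7 at the transition state is 0.10 Å shorter than the calculated value and counts as a hit.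

For the energies a convention is needed: the level is ωB97M-V/def2-TZVP//B3LYP-D3(BJ)/def2-SVP in the gas phase and the energies are given in electronic energy, unless something else is named; a barrier is counted from the minimum at the reactant end of the path. Closing the ring takes a barrier of 18.1 kcal/mol in electronic energy above the minimum at the reactant end of the path at ωB97M-V/def2-TZVP//B3LYP-D3(BJ)/def2-SVP in the gas phase. The blind forecast of 18.0 kcal/mol for the barrier in electronic energy above the minimum at the reactant end of the path at ωB97M-V/def2-TZVP//B3LYP-D3(BJ)/def2-SVP in the gas phase lies 0.1 kcal/mol under the calculated value and counts as a hit. The ring itself is reached with a reaction energy in electronic energy between the minima at the two ends of the path at ωB97M-V/def2-TZVP//B3LYP-D3(BJ)/def2-SVP in the gas phase that comes to -28.1 kcal/mol.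

What remains is how far the bonding has come at the saddle point. A word on terms: by bond order is meant the Wiberg bond order in the IAO basis, by charge the IAO charge, at B3LYP-D3(BJ)/def2-SVP. The analysis finds a bond order of 0.35 for C8-O7 at the transition state and a bond order of 1.34 for C8-O2. Counted along the whole change, C8-O7 has made 8% of its change in bond order. As to where the saddle point stands on the path, the blind forecast that the transition state would be central does not hold: the transition state is early.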